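The groups on the reacting atoms can be read straight from the drawn reaction, `C=C[C:1](C(=O)OC)=[N+:6]=[N-:7].C[C:5]#[C:8]Br>>C=C[C@@:1]1(C(=O)OC)[N:6]=[N:7][C:5](C)=[C:8]1Br`. As drawn, from left to right, this step is a 1,3-dipolar cycloaddition of a diazo compound to an alkyne.

The diazo compound `C=C[C:1](=[N+:6]=[N-:7])C(=O)OC` has its reacting carbon, C1, bonded to three neighbours: a vinyl group, the carbonyl carbon of a methyl ester group, and N6. No hydrogen stands on C1. The chain runs from C1 through N6 to N7 with a double bond at each link; N6 carries the formal positive charge, and N7, the terminal atom, carries the formal negative charge. The alkyne `C[C:5]#[C:8]Br` has its triple bond between C8 and C5. C5 carries a methyl group and C8 carries a bromine atom, and neither alkyne carbon bears hydrogen. The two ends of the alkyne differ, and so do the two ends of the chain.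

The pairing as drawn is specific. C1-C8 forms between the diazo carbon and the bromine-bearing carbon, and N7-C5 forms between the terminal nitrogen and the methyl-bearing carbon. These two new bonds belong to the same step. C1-N6 drops to a single bond, and C8-C5 drops to a double bond. N6-N7 is drawn as a double bond on both sides of the arrow, and the product structure shows neither of the formal charges on N6 and N7. The vinyl group, the ester group, the methyl group and the bromine atom each stay on the atom that bore them.

The product `C=C[C@@:1]1(C(=O)OC)[N:6]=[N:7][C:5](C)=[C:8]1Br` holds a new five-membered ring of C1, N6, N7, C5 and C8, and C1 is now a ring carbon with four single bonds, drawn with one defined configuration.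

In this class two molecules meet at the saddle point; level, geometries and harmonic frequencies: B3LYP-D3(BJ)/def2-SVP; ideal gases, 298.15 K, 1 atm each; barriers count from the separated molecules. From electronic to Gibbs free energy a barrier adds three changes: zero-point energy, thermal enthalpy, and entropy times minus the temperature. This reaction's barrier: 16.3 kcal/mol in electronic energy, 28.4 kcal/mol in free energy; the correction is +12.1 kcal/mol. Two molecules become one unit at the saddle point, so free motion turns into vibration: the entropy term alone comes to +11.9 kcal/mol. Over 227 counted reactions of the class: a median of +12.8 kcal/mol, +11.6 kcal/mol to +14.4 kcal/mol for four in five; here it lies inside that range. A margin of 1.6 kcal/mol around the electronic barrier plus 12.8 kcal/mol took in at least four in five of these reactions: keep it for a further reaction. For this reaction the sum is 29.1 kcal/mol, the computed barrier 28.4 kcal/mol: a gap of 0.7 kcal/mol, inside the margin.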